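`C[N-:9][N+:1]#[C:6]C#N.[CH2:8]=[O:2]`

The ring to keep in mind is the one the reacting atoms form at the saddle point, five atoms in all: N9, N1, C6, O2 and C8, in the step `C[N-:9][N+:1]#[C:6]C#N.[CH2:8]=[O:2]>>C[N:9]1[N:1]=[C:6](C#N)[O:2][CH2:8]1`.

Reading the left side: N9 carries a methyl group and the formal negative charge, N1 carries the formal positive charge, and C6 bears the cyano group. The partner `[CH2:8]=[O:2]` brings C8 and O2. Two bonds form, C6-O2 and N9-C8, and O2-C8 drops to a single bond. C6-N1 is drawn triple on the left and double on the right. The step drawn here, read from left to right, is a 1,3-dipolar cycloaddition of a nitrile imine to a carbonyl group.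

The saddle point and the minima on both sides were optimised at B3LYP-D3(BJ)/def2-SVP; every other level is a single point on those geometries. Open questions: how high is the barrier at each level, and how far does the number differ from one level to the next?

For the ground rules, the level is B3LYP-D3(BJ)/def2-SVP in the gas phase, the energies are given in electronic energy and a barrier is counted from the separated molecules, unless something else is named. At the geometry's own level the climb comes out as a 3.0 kcal/mol barrier at B3LYP-D3(BJ)/def2-SVP in the gas phase, in electronic energy, above the separated molecules. Keeping the basis set and changing the functional, the calculation has a 2.5 kcal/mol barrier at PBE0-D3(BJ)/def2-SVP//B3LYP-D3(BJ)/def2-SVP in the gas phase, in electronic energy, above the separated molecules. Another functional on that basis set brings a 5.5 kcal/mol barrier at ωB97X-D/def2-SVP//B3LYP-D3(BJ)/def2-SVP in the gas phase, in electronic energy, above the separated molecules. Next comes a pair of levels that shares one functional and differs in basis set. The first of the pair has a 5.2 kcal/mol barrier at M06-2X/6-31G(d)//B3LYP-D3(BJ)/def2-SVP in the gas phase, in electronic energy, above the separated molecules. The second has a 6.8 kcal/mol barrier at M06-2X/6-311+G(d,p)//B3LYP-D3(BJ)/def2-SVP in the gas phase, in electronic energy, above the separated molecules. The last level on my list brings a 5.6 kcal/mol barrier at ωB97M-V/def2-TZVP//B3LYP-D3(BJ)/def2-SVP in the gas phase, in electronic energy, above the separated molecules.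

Now the product side, in the same order of levels. The geometry's own level has a -52.0 kcal/mol reaction energy at B3LYP-D3(BJ)/def2-SVP in the gas phase, in electronic energy, between the separate, relaxed molecules of the two sides. The functional swap on the shared basis set has a -60.6 kcal/mol reaction energy at PBE0-D3(BJ)/def2-SVP//B3LYP-D3(BJ)/def2-SVP in the gas phase, in electronic energy, between the separate, relaxed molecules of the two sides. Its neighbour on that basis set has a -60.6 kcal/mol reaction energy at ωB97X-D/def2-SVP//B3LYP-D3(BJ)/def2-SVP in the gas phase, in electronic energy, between the separate, relaxed molecules of the two sides. The first of the pair brings a -62.6 kcal/mol reaction energy at M06-2X/6-31G(d)//B3LYP-D3(BJ)/def2-SVP in the gas phase, in electronic energy, between the separate, relaxed molecules of the two sides. The second brings a -58.5 kcal/mol reaction energy at M06-2X/6-311+G(d,p)//B3LYP-D3(BJ)/def2-SVP in the gas phase, in electronic energy, between the separate, relaxed molecules of the two sides. The last level brings a -60.0 kcal/mol reaction energy at ωB97M-V/def2-TZVP//B3LYP-D3(BJ)/def2-SVP in the gas phase, in electronic energy, between the separate, relaxed molecules of the two sides.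

Back to the barrier, with each level set against the geometry's own level. For the functional swap on the shared basis set, in electronic energy in the gas phase, the change from B3LYP-D3(BJ)/def2-SVP to PBE0-D3(BJ)/def2-SVP//B3LYP-D3(BJ)/def2-SVP moves the barrier, counted from the separated molecules, by 0.5 kcal/mol: the two values count as about the same. For its neighbour on that basis set, in electronic energy in the gas phase, the change from B3LYP-D3(BJ)/def2-SVP to ωB97X-D/def2-SVP//B3LYP-D3(BJ)/def2-SVP raises the barrier, counted from the separated molecules, by 2.5 kcal/mol. For the first of the pair, in electronic energy in the gas phase, the change from B3LYP-D3(BJ)/def2-SVP to M06-2X/6-31G(d)//B3LYP-D3(BJ)/def2-SVP raises the barrier, counted from the separated molecules, by 2.2 kcal/mol. For the second, in electronic energy in the gas phase, the change from B3LYP-D3(BJ)/def2-SVP to M06-2X/6-311+G(d,p)//B3LYP-D3(BJ)/def2-SVP raises the barrier, counted from the separated molecules, by 3.8 kcal/mol. And for the last level, in electronic energy in the gas phase, the change from B3LYP-D3(BJ)/def2-SVP to ωB97M-V/def2-TZVP//B3LYP-D3(BJ)/def2-SVP raises the barrier, counted from the separated molecules, by 2.6 kcal/mol.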